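Bonds to be made and broken in `C[C:5]1=[C:4](c2ccccc2F)[N:1](C)[C:8](=[O:9])[C:2]1=O>>C[C:5](/[C:4](c1ccccc1F)=[N:1]/C)=[C:2]=O.[C-:8]#[O+:9]`: N1-C8 and C8-C2 break, and no bond forms between atoms that start out unbonded.

As drawn, from left to right, this step is a loss of carbon monoxide from a pyrrole-2,3-dione to an imidoylketene.

Notes on the reactant. It is a five-membered ring, running N1, C8, C2, C5, C4 and back to N1, with N1 as its one nitrogen. N1 bears a methyl group, and N1-C8 is an amide bond, with O9 as the carbonyl oxygen on C8. C2 is a ketone carbon right next to C8, and its oxygen carries no label. So the ring holds two neighbouring carbonyl groups. C5 and C4 share the ring's carbon-carbon double bond. C5 bears a methyl group. C4 bears a phenyl ring with a fluorine ortho to the attachment point.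

Now look at C8. It has three neighbours: N1, C2 and O9. Both breaking bonds end on this atom, so C8 and O9 come away as one unit, carbon monoxide, and the five-membered ring opens. C8-O9 is a double bond in the dione and a triple bond in carbon monoxide, where C8 has a formal negative charge and O9 a formal positive charge.

Three bonds in the remaining chain of N1, C4, C5 and C2 change order as drawn: N1-C4 rises to a double bond, C2-C5 rises to a double bond, and C5-C4 drops to a single bond. What is new in the organic product is an imine at N1-C4 and a ketene at C5-C2, with C2 now double-bonded to both C5 and its oxygen.

Both barriers count from the reactant at its lowest located minimum, at B3LYP-D3(BJ)/def2-SVP, with geometries and harmonic frequencies of that level, as an ideal gas at 298.15 K and 1 atm; in this class one molecule passes through the saddle point.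

From electronic to Gibbs free energy a barrier adds three changes: zero-point energy, thermal enthalpy, and entropy times minus the temperature.

50.3 kcal/mol in electronic energy, 45.6 kcal/mol in free energy: a correction of -4.7 kcal/mol.

One molecule keeps its translation and nearly all its rotation: the entropy term alone comes to -2.0 kcal/mol.

176 reactions of the class are counted: their median correction is -4.8 kcal/mol, and four of five run from -5.5 kcal/mol to -4.2 kcal/mol; here it lies inside that range.

Among these reactions a correction of -4.8 kcal/mol brought the electronic barrier to the one in free energy, within a margin of 0.7 kcal/mol, in at least four cases in five.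

Here: 50.3 kcal/mol less 4.8 kcal/mol leaves 45.5 kcal/mol, against 45.6 kcal/mol computed: 0.1 kcal/mol apart, inside the margin.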